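The drawn structures set out the case: `O(c1ccccc1C(=O)/[CH:6]=[CH:3]/c1ccco1)C[C@H]1CO1.[CH:7]1=[CH:2]C[CH:1]=[CH:5]1.O=c1c(Nc2ccccc2)c(Nc2ccccc2)c1=O>>C(Oc1c(C(=O)[C@@H:6]2[C@H:2]3C[C@H:1]([CH:5]=[CH:7]3)[C@H:3]2c2occc2)cccc1)[C@H]1CO1.O=c1c(Nc2ccccc2)c(c1=O)Nc1ccccc1`.

In kind, the step is a Diels-Alder reaction of an unsaturated carbonyl compound with a squaramide beside it.

In the substrate, C6 and C3 share a double bond. C6 carries the ketone carbonyl, whose aryl ring bears an ether side chain with a three-membered ring containing oxygen, and C3 carries the furan ring. In the cyclopentadiene, C1 and C2 are the ring carbons bonded to the methylene group, with double bonds C1-C5 and C7-C2 and a single bond C5-C7 between them. The diphenylsquaramide carries two phenylamino groups on its four-membered ring and stands unchanged on both sides of the arrow. Between the two sides C3-C1 forms and C6-C2 forms; C6-C3 falls to a single bond, C1-C5 drops to a single bond, C7-C2 drops to a single bond, and C5-C7 becomes double. In the product the methylene group bridges C1 and C2.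

The forecaster had the structures, the bonds that change, the method and the questions, and no number. The forecaster assumed that the diphenylsquaramide would attach to the ketone oxygen and draw electron density out of the alkene. It reasoned that the ketone should polarise C6-C3 and place the largest acceptor coefficient at C3. The forecaster expected electron density from the cyclopentadiene to flow into C3. It judged that C3-C1 should be the shorter bond at the transition state, and that C6-C2 should stand clearly longer. The forecaster reasoned that attachment at the carbonyl would increase this imbalance. It reasoned that donation from the furan ring on C3 should temper the imbalance and should not reverse it. The forecaster reasoned that the locked diene shape of the cyclopentadiene would hold the barrier down. It expected partial loss of conjugation in the substrate to raise the barrier, and it expected attachment of the diphenylsquaramide to lower it again. The forecaster concluded that these effects would balance to a single estimate.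

The neural network potential OrbMol v2 gave the energies and structures. The potential stands in for ωB97M-V/def2-TZVPD. A small network taught on similar steps at the potential's target DFT level corrected geometries and energies alike.

Values are gas-phase electronic energy, measured from the reactant-side minimum; at the reactant end the molecules lie together as one complex.

Now the height of the barrier. The computation gives a 16.5 kcal/mol barrier. The blind guess of 15.0 kcal/mol for the barrier lies 1.5 kcal/mol under the calculated value. The barrier starts from one conformer and arrangement of the partners, and a lower one is not ruled out.

The step as a whole carries a -21.6 kcal/mol reaction energy, between the two end minima, where the products stay together as one complex. The new bonds appear as C3-C1 measuring 1.57 Å in the path's last minimum and C6-C2 measuring 1.56 Å at the product end.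

Wiberg bond orders stem from GFN2-xTB. The new bonds appear as C3-C1 with a bond order of 0.36 at the saddle and C6-C2 with a bond order of 0.23. The alkene of the substrate appears as C6-C3 with a bond order of 1.39. Around the cyclopentadiene ring stand C1-C5 with a bond order of 1.44, C5-C7 with a bond order of 1.39 and C7-C2 with a bond order of 1.50.

For the distances, the optimised structure has C3-C1 at 2.11 Å at the saddle. The guess of 2.10 Å for C3-C1 is 0.01 Å shorter than the calculated value. The other new bond appears as C6-C2 measuring 2.33 Å at the saddle point. The forecast of 2.55 Å for C6-C2 is 0.22 Å longer than the calculated value. A hydrogen bond that is not drawn joins a hydrogen on nitrogen of the diphenylsquaramide to a carbonyl oxygen (two bonds from C6) at all three points.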